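I start with what is drawn. The step reads `Clc1ccc([C:8]#[N+:7][S-:9])cc1.c1coc([C:2]#[CH:6])n1>>Clc1ccc(-[c:8]2[n:7][s:9][cH:6][c:2]2-c2ncco2)cc1`. The left molecule is `Clc1ccc([C:8]#[N+:7][S-:9])cc1`. Its reacting part is a chain of three atoms: C8, N7 and S9. A benzene ring sits on C8, and that ring carries a chlorine at the position opposite. N7 bears a formal plus charge. S9 bears a formal minus charge and stands at the open end of the chain.

Now the other molecule, `c1coc([C:2]#[CH:6])n1`. C2 and C6 are joined by a triple bond. C6 carries one hydrogen. C2 carries a ring. That ring has five members: three carbons, one nitrogen, one oxygen. It is joined through the carbon between its oxygen and its nitrogen.

Now the right side of the drawing, `Clc1ccc(-[c:8]2[n:7][s:9][cH:6][c:2]2-c2ncco2)cc1`. I count a new ring of five atoms: one sulfur, one nitrogen, three carbons. C8-C2 forms. S9-C6 forms. C8-N7 and C2-C6 are drawn triple on the left, and both stand in the new ring on the right. The chlorine-bearing ring stays on C8. The hydrogen stays on C6, now next to S9.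

As drawn, from left to right, this step is a 1,3-dipolar cycloaddition of a nitrile sulfide to an alkyne.

I have three questions, and I write them down now. How high is the climb? Where on the path does the transition state lie? Do the two new bonds change together or one after the other?

I need my conventions in place. Energies are given in electronic energy at B3LYP-D3(BJ)/def2-SVP in the gas phase, unless something else is named, and a barrier is counted from the complex of the two partners. The charges are IAO charges and the bond orders are of Wiberg's kind, in the IAO basis.

My gauge is the pair of distances between the atoms that end up bonded. I read them, with their bond orders, at a point right at the opening of the stretch. 1% into the stretch of the path in which the bonds change, the electronic energy at B3LYP-D3(BJ)/def2-SVP in the gas phase stands at 8.9 kcal/mol above the complex of the two partners; C8-C2 is 2.78 Å long (bond order 0.04), S9-C6 is 2.79 Å long (0.10).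

Next I go to the top of the climb. Where is it? The transition state lies at 30% of the stretch of the path in which the bonds change. Judged by how far the bond changes have come, the transition state is early.

What do my two distances read at that spot? 30% into the stretch of the path in which the bonds change, the electronic energy at B3LYP-D3(BJ)/def2-SVP in the gas phase stands at 14.7 kcal/mol above the complex of the two partners; C8-C2 is 2.40 Å long (bond order 0.20), S9-C6 is 2.51 Å long (0.32).

That settles the height. The calculation puts the step at a barrier of 14.7 kcal/mol in electronic energy above the complex of the two partners at B3LYP-D3(BJ)/def2-SVP in the gas phase. With the energy taken at a second level, the same step has a barrier of 15.5 kcal/mol in electronic energy above the complex of the two partners at ωB97M-V/def2-TZVP//B3LYP-D3(BJ)/def2-SVP in the gas phase.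

Now my third question. I take each new bond on its own and ask where it stands at the middle of its change. C8-C2 reaches half of its change at 55% of the stretch of the path in which the bonds change, and S9-C6 reaches half of its change at 50% of that stretch. Along the path the bonds change in one stage.

I go over the top and on to the far side of the stretch. The two new bonds are again what I read there. 98% into the stretch of the path in which the bonds change, the electronic energy at B3LYP-D3(BJ)/def2-SVP in the gas phase stands at 53.4 kcal/mol below the complex of the two partners; C8-C2 is 1.49 Å long (bond order 1.14), S9-C6 is 1.85 Å long (1.14).

The point at 98% of that stretch is not the path's end: its energy stands 17.3 kcal/mol above the minimum at the product end of the path. The step has a reaction energy in electronic energy between the minima at the two ends of the path at B3LYP-D3(BJ)/def2-SVP in the gas phase that comes to -70.7 kcal/mol. On the same geometries the more reliable ωB97M-V/def2-TZVP gives this step a reaction energy of -80.6 kcal/mol.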